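The phenoxy member: `C[C:1](=[S:2])[O:5][c:4]1ccccc1Oc1ccccc1>>C[C:1]([S:2][c:4]1ccccc1Oc1ccccc1)=[O:5]`. The tert-butyl member: `CC(C)(C)c1cccc[c:4]1[O:5][C:1](C)=[S:2]>>CC(C)(C)c1cccc[c:4]1[S:2][C:1](C)=[O:5]`.

Read from left to right, both reactions drawn here are of one class: each is a 1,3 shift of an aryl group from oxygen to sulfur in O-aryl thiono compounds.

Same in both members: a central carbon, C1, carries a methyl group, a double bond to sulfur S2 and a single bond to oxygen O5. O5 in turn is bonded to C4, a carbon of a benzene ring, so each reactant is an ester of thioacetic acid with the oxygen on the ring and the sulfur as the terminal atom. The bond changes are also shared. C4-S2 forms and C4-O5 breaks, which hands the ring from oxygen to sulfur. O5-C1 rises to a double bond, and C1-S2 drops to a single bond. The methyl group stays on C1 throughout.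

The one thing that differs is the substituent on the ring carbon right next to C4. In the phenoxy member this is a phenoxy group: an oxygen joining that ring carbon to a second benzene ring. In the tert-butyl member it is a carbon bonded to that ring carbon and to three methyl groups. Either way, the group sits on neither of the atoms whose bonds change, but on the neighbour of C4. Its own first atom is two bonds from C4, and the other four ring positions carry only hydrogen.

Each product is a thioester, with the substituted ring on S2 and a carbonyl at C1.

No structure is optimised anew in the solvent model: the geometries are the gas-phase ones; for either member a barrier is the height above the reactant at its lowest located minimum; electronic energy and the level B3LYP-D3(BJ)/def2-SVP apply to every barrier here; two barriers that lie 1.0 kcal/mol or less apart count as too close to call.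

For the phenoxy member the barrier in the gas phase is 41.9 kcal/mol, for the tert-butyl member it is 43.5 kcal/mol; between the two lies a gap of 1.6 kcal/mol, the phenoxy member being the lower.

In a conductor-like polarizable continuum model of acetonitrile, the phenoxy member has a barrier of 42.2 kcal/mol and the tert-butyl member one of 43.6 kcal/mol; the phenoxy member's is the lower by 1.4 kcal/mol.

Going from the gas phase to the conductor-like model of acetonitrile, the barrier of the phenoxy member moves by +0.3 kcal/mol, that of the tert-butyl member by +0.1 kcal/mol; the gap, the tert-butyl member's barrier less the phenoxy member's, goes from +1.6 kcal/mol to +1.4 kcal/mol: a move of 0.2 kcal/mol.

Among 160 counted pairs that 145 reactions of the class form, 0.3 kcal/mol is the median size of a barrier's move and 0.2 kcal/mol that of a gap's; eight of ten gaps move by 0.6 kcal/mol or less; of the 41 pairs whose gap is called in the gas phase, the order in the conductor-like model of acetonitrile is the same in 31, the reverse in none and too close to call in 10; the class's count takes in this pair too.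

If a further pair of this class is in question, the gap in the conductor-like model of acetonitrile is estimated as the gap in the gas phase, plus or minus 0.6 kcal/mol in eight cases of ten; the barriers themselves move somewhat further: 0.3 kcal/mol in the median against 0.2 kcal/mol, less than twice as far; what is counted is what the change of medium does to a pair's gap, not the error of the continuum model.

This pair's own move of the gap, 0.2 kcal/mol, lies within the 0.6 kcal/mol that covers eight cases of ten; the order of the two holds, with the phenoxy member the lower in the gas phase as in the conductor-like model of acetonitrile.

How often such an estimate holds was counted on some computed cases of the class; for further cases it may hold less often.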